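What can be read off the structures as drawn? Each reactant, `CO[C:3]1=[CH:5][C@H:7](c2cccnc2)[C:8]1=O` and `CO[C:3]1=[CH:5][C@H:7](OC(C)=O)[C:8]1=O`, is a four-membered ring. A methoxy group sits on C3, a hydrogen on C5, and C8 is the carbonyl carbon. The one change sits on C7: the 3-pyridyl member has a ring carbon bonded there, and the acetoxy member has an oxygen. Is C7 a reacting atom? The reaction of the 3-pyridyl member, `CO[C:3]1=[CH:5][C@H:7](c2cccnc2)[C:8]1=O>>CO[C:3](/[CH:5]=[CH:7]\c1cccnc1)=[C:8]=O`, answers that, and the acetoxy member differs from it only in this group. C8-C7 breaks, C5-C7 rises to a double bond, C3-C5 drops to a single bond and C8-C3 rises to a double bond. The change therefore stands on an atom that loses a bond.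

What might that do to the barrier? The forecaster reasoned that each group would rotate inward as the ring opened. A filled lone pair on the oxygen bonded to C7 would then be pushed toward the breaking bond, and that repulsion would raise the barrier of the acetoxy member. The forecaster judged the 3-pyridyl group close to indifferent about the direction of rotation. Its barrier should stay near that of the parent ring opening. The forecaster expected the 3-pyridyl member to have the lower barrier, and it guessed the size of the gap as well.

Energies are given in electronic energy at ωB97M-V/def2-TZVP//B3LYP-D3(BJ)/def2-SVP in the gas phase, unless something else is named, and a barrier is counted from the minimum at the reactant end of the path. On the order of the two members: the blind forecast that the 3-pyridyl member would have the lower barrier holds: the barrier in electronic energy above the minimum at the reactant end of the path at ωB97M-V/def2-TZVP//B3LYP-D3(BJ)/def2-SVP in the gas phase for the 3-pyridyl member, 34.3 kcal/mol, is lower than that for the acetoxy member, 42.0 kcal/mol. The blind forecast of 5.0 kcal/mol for the gap by which the 3-pyridyl member would lie below the other, both barriers taken in electronic energy above the minimum at the reactant end of the path at ωB97M-V/def2-TZVP//B3LYP-D3(BJ)/def2-SVP in the gas phase, came out 2.7 kcal/mol too small. What is the gap itself, counted from one member to the other? The barrier in electronic energy above the minimum at the reactant end of the path at ωB97M-V/def2-TZVP//B3LYP-D3(BJ)/def2-SVP in the gas phase of the acetoxy member lies 7.7 kcal/mol above that of the 3-pyridyl member.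

A gap between two barriers leaves the structures at the saddle points still to be examined. By bond order is meant the Wiberg bond order in the IAO basis, at B3LYP-D3(BJ)/def2-SVP. Where does each transition state stand along its path? The transition state is late in both members. The bond to ask about next is the one at the changed carbon. How long is it in each member? C8-C7 at the transition state of the 3-pyridyl member, 2.23 Å, and that bond at the transition state of the acetoxy member, 2.23 Å, are about the same.

Where does the step end? The reaction energy in electronic energy between the minima at the two ends of the path at ωB97M-V/def2-TZVP//B3LYP-D3(BJ)/def2-SVP in the gas phase for the acetoxy member, 10.5 kcal/mol, is lower than that for the 3-pyridyl member, 14.4 kcal/mol.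

One check remains: what do the two barriers look like with the method used for the geometries? The 3-pyridyl member shows a barrier for the 3-pyridyl member of 29.2 kcal/mol in electronic energy above the minimum at the reactant end of the path at B3LYP-D3(BJ)/def2-SVP in the gas phase. The acetoxy member shows a barrier for the acetoxy member of 37.4 kcal/mol in electronic energy above the minimum at the reactant end of the path at B3LYP-D3(BJ)/def2-SVP in the gas phase.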